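`C[O:6][C@@H:8](C)[C@:9](C)(N)[CH2:5]N`

The bonds to be made and broken all run among the labelled atoms O6, C5, C8 and C9 of `C[O:6][C@@H:8](C)[C@:9](C)(N)[CH2:5]N>>C[O:6][C@:9](C)(N)[C@@H:8](C)[CH2:5]N`. The bonds that change in this step: a carbon-carbon bond forms, a carbon-oxygen bond forms, a carbon-carbon bond breaks and a carbon-oxygen bond breaks; the members of its class, steps that start from one molecule, drawn from two public data sets and recomputed here, share this pattern. Membership goes by the changing bonds and by which of them share an atom, not by what else the molecule bears; the largest member has 10 non-hydrogen atoms.

C8-C5 forms and C9-O6 forms, while C9-C5 breaks and C8-O6 breaks. The reactant is a neutral open chain carrying one methoxy group and two amino groups. C8 holds the methoxy group through O6, and it also carries one hydrogen and a methyl group. O6 has a methyl group as its other substituent. The neighbouring carbon, C9, carries no hydrogen: it holds a methyl group, an amino group and the methylene carbon C5, and C5 carries the second amino group. As drawn, C8 and C9 are stereocentres in the reactant, each with its configuration specified. At the saddle point C5, O6, C8 and C9 make up a ring of four atoms. New in the product, another neutral open chain, is that C9 bears O6 beside its methyl and amino groups, which puts oxygen and nitrogen on one carbon, and that C8 bears C5 beside its hydrogen and methyl group.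

On geometries from B3LYP-D3(BJ)/def2-SVP throughout: electronic energies in the gas phase, with barriers from the minimum at the reactant end of the path. -0.8 kcal/mol: by so much this step's barrier moves from B3LYP/def2-SVP, 73.2 kcal/mol, to B3LYP-D3(BJ)/def2-SVP, 72.4 kcal/mol. Among the 95 steps of its class computed alike the median move is -0.6 kcal/mol; between -1.2 kcal/mol and 0.0 kcal/mol lie eight of ten: this step lies inside that span. The barrier at B3LYP-D3(BJ)/def2-SVP of a next step computed alike is estimated by its barrier at B3LYP/def2-SVP with the class's median added, give or take 0.6 kcal/mol: in the class itself that held for eight of ten or more of the steps. With nothing added this step's barrier at B3LYP/def2-SVP lies 0.8 kcal/mol from the one at B3LYP-D3(BJ)/def2-SVP; the class's median brings it to 72.6 kcal/mol, which is 0.2 kcal/mol off: within the allowance. The 95 steps counted include this step. With the geometries unchanged, a better level, ωB97M-V/def2-TZVP, gives this step a barrier of 81.2 kcal/mol.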